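In `C[CH:5]=[N+:2]=[N-:3].C[C:6](Oc1ccccc1)=[CH2:8]>>C[C@H:5]1[N:2]=[N:3][CH2:8][C@@:6]1(C)Oc1ccccc1`, the bonds to be made are C5-C6 and N3-C8. The step drawn here, read from left to right, is a 1,3-dipolar cycloaddition of a diazo compound to an alkene. Read from the drawing, the diazo carbon C5, which carries a methyl group and a hydrogen, is joined to the alkene carbon C6, which carries a methyl group and the phenoxy group. The terminal nitrogen N3 is joined to the methylene end C8. Of the bonds drawn double in the reactants, C5-N2 drops to a single bond and C6-C8 drops to a single bond. The product holds a ring of five atoms: C5, N2, N3, C8 and C6.

At the saddle point the reacting atoms form a ring of five atoms. This saddle point and the minima on both sides were optimised at B3LYP-D3(BJ)/def2-SVP, and every other level in this discussion is a single point on those geometries. What follows concerns this one saddle point and these five levels, and nothing beyond them. How high is the barrier at the level of the geometry? What does a change of level do to that number? And what separates the two sides of the equation at each level? Energies are given in electronic energy at B3LYP-D3(BJ)/def2-SVP in the gas phase and a barrier is counted from the separated molecules, unless something else is named.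

The shifts come ahead of the barriers themselves. The first pair of levels shares a basis set: from B3LYP-D3(BJ)/def2-SVP to B3LYP/def2-SVP//B3LYP-D3(BJ)/def2-SVP the barrier, counted from the separated molecules, rises by 8.3 kcal/mol; both barriers are in electronic energy in the gas phase. Next comes a change of basis set alone: from B3LYP-D3(BJ)/def2-SVP to B3LYP-D3(BJ)/def2-TZVP//B3LYP-D3(BJ)/def2-SVP the barrier, counted from the separated molecules, rises by 3.5 kcal/mol; both barriers are in electronic energy in the gas phase. Two other functionals remain, each with its own basis set: from B3LYP-D3(BJ)/def2-SVP to M06-2X/6-31G(d)//B3LYP-D3(BJ)/def2-SVP the barrier, counted from the separated molecules, rises by 1.1 kcal/mol; both barriers are in electronic energy in the gas phase. For the last of the levels, from B3LYP-D3(BJ)/def2-SVP to ωB97X-D/6-311+G(d,p)//B3LYP-D3(BJ)/def2-SVP the barrier, counted from the separated molecules, rises by 4.3 kcal/mol; both barriers are in electronic energy in the gas phase.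

What, then, are the barriers, taken in the same order of levels? The calculation finds a barrier of 14.3 kcal/mol above the separated molecules, in electronic energy at B3LYP-D3(BJ)/def2-SVP in the gas phase. Next to it stands a barrier of 22.6 kcal/mol above the separated molecules, in electronic energy at B3LYP/def2-SVP//B3LYP-D3(BJ)/def2-SVP in the gas phase. The change of basis set yields a barrier of 17.8 kcal/mol above the separated molecules, in electronic energy at B3LYP-D3(BJ)/def2-TZVP//B3LYP-D3(BJ)/def2-SVP in the gas phase. One of the two other functionals gives a barrier of 15.4 kcal/mol above the separated molecules, in electronic energy at M06-2X/6-31G(d)//B3LYP-D3(BJ)/def2-SVP in the gas phase. The remaining one gives a barrier of 18.6 kcal/mol above the separated molecules, in electronic energy at ωB97X-D/6-311+G(d,p)//B3LYP-D3(BJ)/def2-SVP in the gas phase.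

Now the reaction energies, for the same structures and in the same order of levels. The level of the geometry gives a reaction energy of -29.8 kcal/mol between the separate, relaxed molecules of the two sides, in electronic energy at B3LYP-D3(BJ)/def2-SVP in the gas phase. Next to it stands a reaction energy of -21.9 kcal/mol between the separate, relaxed molecules of the two sides, in electronic energy at B3LYP/def2-SVP//B3LYP-D3(BJ)/def2-SVP in the gas phase. The change of basis set yields a reaction energy of -25.2 kcal/mol between the separate, relaxed molecules of the two sides, in electronic energy at B3LYP-D3(BJ)/def2-TZVP//B3LYP-D3(BJ)/def2-SVP in the gas phase. One of the two other functionals gives a reaction energy of -39.0 kcal/mol between the separate, relaxed molecules of the two sides, in electronic energy at M06-2X/6-31G(d)//B3LYP-D3(BJ)/def2-SVP in the gas phase. The remaining one gives a reaction energy of -35.5 kcal/mol between the separate, relaxed molecules of the two sides, in electronic energy at ωB97X-D/6-311+G(d,p)//B3LYP-D3(BJ)/def2-SVP in the gas phase.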